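Note to self: read the drawing carefully. Groups at the reacting atoms in `[H]/N=[CH:3]/[CH3:2].C=C[N:5]=[CH2:4]>>N=[C:3]=[CH2:2].C=C[NH:5][CH3:4]`: in the two-carbon imine, C3 bears H3 and the imine nitrogen with its own hydrogen, and its neighbour C2 is a methyl carbon bearing H2 and two other hydrogens; in the vinyl imine, N5 bears the vinyl group, and C4 is a methylene end doubly bonded to N5.

The bonds that change in this step: a carbon-hydrogen bond forms, a hydrogen-nitrogen bond forms, two carbon-hydrogen bonds break, a carbon-carbon single bond becomes a double bond and a carbon-nitrogen double bond becomes a single bond; the members of its class, steps that start from two molecules, drawn from a public data set and recomputed here, share this pattern. The class takes in which changing bonds share an atom and leaves out all else in a structure; in size the members go up to 9 non-hydrogen atoms.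

Both hydrogens in play start on the two-carbon imine and end on the vinyl imine. C3-H3 breaks and H3-N5 forms; C2-H2 breaks and H2-C4 forms. Between the heavy atoms, C2-C3 rises to a double bond and C4-N5 drops to a single bond. At the saddle point the reacting atoms form a ring of six atoms, running C2, C3, H3, N5, C4, H2. New on the product side: a ketenimine in which C3 bears double bonds to C2 and to its nitrogen and C2 is a methylene end, and a secondary amine in which N5 bears the former H3, the vinyl group and C4, now a methyl carbon bearing the former H2.

Geometries from B3LYP-D3(BJ)/def2-SVP; on them electronic energies in the gas phase, barriers from the separated molecules. 56.2 kcal/mol at B3LYP/def2-SVP, 51.2 kcal/mol at B3LYP-D3(BJ)/def2-SVP: this step's barrier moves by -5.0 kcal/mol between the two. Among the 54 steps of its class computed alike the median move is -5.8 kcal/mol; between -6.6 kcal/mol and -4.8 kcal/mol lie eight of ten: this step lies inside that span. What carries over to a next step computed alike is the barrier at B3LYP/def2-SVP plus the class's median, with an allowance of 1.0 kcal/mol, as an estimate of the barrier at B3LYP-D3(BJ)/def2-SVP: it held in eight of ten or more of these steps. Taken as it is, this step's barrier at B3LYP/def2-SVP misses the one at B3LYP-D3(BJ)/def2-SVP by 5.0 kcal/mol; with the median added it reads 50.4 kcal/mol and misses by 0.8 kcal/mol: within the allowance. The 54 steps counted include this step. This step's barrier is better taken from ωB97M-V/def2-TZVP, which on the same geometries gives 63.8 kcal/mol.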